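In `C[C@@H:4]1[CH:9]=[C:7](c2ccco2)[CH2:3][C:6]1=[O:2]>>C/[CH:4]=[CH:9]\[C:7](c1ccco1)=[CH2:3].[C-:6]#[O+:2]`, the carbonyl carbon C6 stands between C4, which carries a methyl group and one hydrogen, and the methylene carbon C3, and a furan ring sits on C7, the ring carbon bonded to C3. As drawn, from left to right, this step is a cheletropic loss of carbon monoxide from a cyclic ketone to a diene. The reactant `C[C@@H:4]1[CH:9]=[C:7](c2ccco2)[CH2:3][C:6]1=[O:2]` is a five-membered ring of C4, C9, C7, C3 and C6, with a double bond between C9 and C7 and the oxygen O2 double-bonded to C6; C4 is its stereocentre. Two bonds break, C4-C6 and C3-C6, the two ring bonds at the carbonyl carbon. C6 leaves with O2 as `[C-:6]#[O+:2]`, where the bond between them is drawn triple, with a formal negative charge on C6 and a formal positive charge on O2. In the open chain `[CH2:3]=[C:7](/[CH:9]=[CH:4]\C)c1ccco1`, C4-C9 rises to a double bond, C7-C3 rises to a double bond, and C9-C7 drops to a single bond. C3 is now a methylene end, C7 bears the furan ring, and the methyl group on C4 and C7 lie cis across C4-C9. As its zero a barrier has the reactant at its lowest located minimum; the geometries are those optimised in the gas phase, and a solvent model enters by single-point energies on them; all barriers rest on electronic energies from B3LYP-D3(BJ)/def2-SVP. From the gas phase to a conductor-like polarizable continuum model of toluene this step's barrier goes from 57.4 kcal/mol to 58.5 kcal/mol, and the shift is +1.1 kcal/mol. In the class as counted, 453 steps, the barrier shifts by a median of +1.1 kcal/mol, in eight of ten steps by +0.6 kcal/mol to +1.4 kcal/mol; this step, itself counted, lies within that span. Turning to a further step of this class, add 1.1 kcal/mol to its barrier in the gas phase to estimate the one in the conductor-like model of toluene; that estimate has a margin of 0.5 kcal/mol, the farthest that the span runs from its median; such a margin leaves the continuum model's own error aside. Put to this step, the rule gives 57.4 kcal/mol plus 1.1 kcal/mol, or 58.5 kcal/mol: to the tenth the barrier computed in the conductor-like model of toluene; the barrier in the gas phase, left as it is, lies 1.1 kcal/mol from the value computed in the conductor-like model of toluene.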